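`C[C:1]1=[CH:8]C[CH:4]=[CH:2]1.O=C[C:5](Br)=[CH2:3]`

The bonds change within a ring of six atoms: C1, C2, C4, C5, C3 and C8. Four of them, C8, C1, C2 and C4, belong to the diene `C[C:1]1=[CH:8]C[CH:4]=[CH:2]1`, whose C1 bears a methyl group. The other two, C3 and C5, are the alkene carbons of `[CH2:3]=[C:5](Br)C=O`, where C5 bears both the bromine atom and the aldehyde group and C3 is a methylene end. The labelled reaction is `C[C:1]1=[CH:8]C[CH:4]=[CH:2]1.O=C[C:5](Br)=[CH2:3]>>C[C:1]1=[CH:2][C@@H:4]2C[C@H:8]1[CH2:3][C@@:5]2(Br)C=O`. C8-C3 forms and C4-C5 forms. C8-C1, C2-C4 and C3-C5 each drop to a single bond, while C1-C2 rises to a double bond. The product `CC1=C[C@@H]2C[C@H]1C[C@@]2(Br)C=O` is bicyclic, and the saddle point located for it is the exo one, with the dienophile s-cis. How high is this one saddle point, and in which kind of energy, and counted from where? An energy needs a convention: the level is ωB97M-V/def2-TZVP//B3LYP-D3(BJ)/def2-SVP in the gas phase and the energies are given in electronic energy, unless something else is named; a barrier is counted from the separated molecules. In that convention the calculation finds a 9.4 kcal/mol barrier in electronic energy above the separated molecules at ωB97M-V/def2-TZVP//B3LYP-D3(BJ)/def2-SVP in the gas phase. The kind of energy is varied next, for the same saddle point and the same zero. With the vibrational ground level included, the result is an 11.2 kcal/mol barrier in electronic energy with zero-point energy above the separated molecules at ωB97M-V/def2-TZVP//B3LYP-D3(BJ)/def2-SVP in the gas phase. The thermal terms then lead to a 10.7 kcal/mol barrier in enthalpy above the separated molecules at ωB97M-V/def2-TZVP//B3LYP-D3(BJ)/def2-SVP in the gas phase. What comes next is the quantity that enters the rate constant in transition-state theory. The free energy of activation is the free energy of the transition state counted from the chosen starting point. For this step the computed value is a 24.4 kcal/mol barrier in free energy (harmonic, 1 atm) above the separated molecules at ωB97M-V/def2-TZVP//B3LYP-D3(BJ)/def2-SVP in the gas phase. What does another treatment of the low-frequency vibrations do to it? That treatment yields a 24.8 kcal/mol barrier in free energy (low modes after Grimme, 1 atm) above the separated molecules at ωB97M-V/def2-TZVP//B3LYP-D3(BJ)/def2-SVP in the gas phase. The standard state is a further choice, and the harmonic value then becomes a 22.5 kcal/mol barrier in free energy (harmonic, 1 M) above the separated molecules at ωB97M-V/def2-TZVP//B3LYP-D3(BJ)/def2-SVP in the gas phase. The remaining question is the starting point of the count. The two partners form a complex ahead of the saddle point, and this complex is a zero of its own. Seen from it, the step has a 14.8 kcal/mol barrier in electronic energy above the complex of the two partners at ωB97M-V/def2-TZVP//B3LYP-D3(BJ)/def2-SVP in the gas phase. The corresponding free energy is a 17.9 kcal/mol barrier in free energy (harmonic, 1 M) above the complex of the two partners at ωB97M-V/def2-TZVP//B3LYP-D3(BJ)/def2-SVP in the gas phase. How far apart do the two zeros lie at the level of the geometry itself? There, counted from the complex of the two partners the barrier in electronic energy at B3LYP-D3(BJ)/def2-SVP in the gas phase is 8.4 kcal/mol higher than counted from the separated molecules. Keep basis-set superposition in mind: with a double-zeta basis, partners that sit close use each other's basis functions, so the complex and the saddle point both come out a few kcal/mol too low relative to the separated molecules.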